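`C[C:8]1(C)[CH:4]=[CH:3][CH:6]=[C:5](c2ccncc2)[S:7]1`

A: Two methyl groups sit on C8, the saturated ring carbon bonded to S7. A pyridine ring sits on C5, the other ring neighbour of S7.

B: And the ring itself?

A: It has six atoms: S7, C8, C4, C3, C6 and C5, with C4-C3 and C6-C5 drawn double. The step as drawn is `C[C:8]1(C)[CH:4]=[CH:3][CH:6]=[C:5](c2ccncc2)[S:7]1>>C[C:8](C)=[CH:4]/[CH:3]=[CH:6]\[C:5](c1ccncc1)=[S:7]`.

B: Name it.

A: As drawn, from left to right, this step is a six-electron ring opening of a 2H-thiopyran, in which the bond from sulfur to the saturated ring carbon breaks, to an open-chain thiocarbonyl compound with a cis middle double bond.

B: What does the drawing ask of the bonds?

A: S7-C8 breaks, S7-C5 rises to a double bond, and C4-C3 and C6-C5 each drop to a single bond. On the right, C8-C4 and C3-C6 are drawn double.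

B: What would one expect from the structures alone?

A: The forecaster reasoned that S7-C8 would be long and weak. It reasoned that the alkene emerging at C8 would lower the cost of the break, and that the pyridine ring would delocalize the thiocarbonyl character. It expected the carbon-sulfur double bond to be a poor one and the step to be uphill. It concluded that the transition state should lie late. The forecaster expected one stage through a single transition state, with the break and the shifts of the double bonds coupled. The forecaster judged the height of the barrier from that weak bond, the uphill reaction and the help of the substituents.

B: Then let us follow the path. What do we watch?

A: The bond to watch is S7-C8. For the energies, what follows is electronic energy at B3LYP-D3(BJ)/def2-SVP in the gas phase, with each barrier counted from the minimum at the reactant end of the path, wherever nothing else is named. Bond orders are Wiberg bond orders in the IAO basis.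

B: Where does the transition state lie?

A: The transition state comes at 70% of the stretch of the path in which the bonds change. Look at S7-C8: once 70% of the stretch of the path in which the bonds change lies behind, the electronic energy at B3LYP-D3(BJ)/def2-SVP in the gas phase has come to 23.8 kcal/mol above the minimum at the reactant end of the path; S7-C8 measures 2.64 Å (bond order 0.28). As for its position on the way, the blind forecast that the transition state would be late holds: judged by how far the bond change has come at the transition state, 74% (under 40% early, over 60% late), the transition state is late; the per cent of the stretch says where it lies on the way, which is another measure.

B: How high is the climb?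

A: The climb comes out as a 31.4 kcal/mol barrier at ωB97M-V/def2-TZVP//B3LYP-D3(BJ)/def2-SVP in the gas phase, in electronic energy, above the minimum at the reactant end of the path. Beside it stands a 23.8 kcal/mol barrier at B3LYP-D3(BJ)/def2-SVP in the gas phase, in electronic energy, above the minimum at the reactant end of the path. The blind forecast of 27.0 kcal/mol for the barrier in electronic energy above the minimum at the reactant end of the path at B3LYP-D3(BJ)/def2-SVP in the gas phase came out 3.2 kcal/mol too high.

B: And S7-C8 at the next point?

A: Once 98% of the stretch of the path in which the bonds change lies behind, the electronic energy at B3LYP-D3(BJ)/def2-SVP in the gas phase has come to 22.2 kcal/mol above the minimum at the reactant end of the path; S7-C8 measures 2.89 Å (bond order 0.09). From the point at 98% of that stretch the energy has 5.0 kcal/mol yet to fall to the minimum at the product end of the path. The step has a reaction energy of 17.2 kcal/mol at B3LYP-D3(BJ)/def2-SVP in the gas phase, in electronic energy, between the minima at the two ends of the path.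

B: How many stages does the path have?

A: The blind forecast that the path would run in one stage holds: the path has a single stage.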